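In the reaction as drawn, `CC(=O)[N-:2][N+:5](C)=[CH2:9].C/[CH:1]=[CH:4]\OC(F)(F)F>>CC(=O)[N:2]1[N:5](C)[CH2:9][C@@H:4](OC(F)(F)F)[C@H:1]1C`, an acetyl group sits on N2 and a methyl group on N5, while the other molecule carries a methyl group on C1 and a trifluoromethoxy group, bound through its oxygen, on C4. The step drawn here, read from left to right, is a 1,3-dipolar cycloaddition of an azomethine imine to an alkene.

The dipole `[CH2:9]=[N+:5](C)[N-:2]C(C)=O` is a chain of three atoms: N2, N5 and C9. N2 bears the formal negative charge and the carbonyl carbon of the acetyl group. N5 bears the formal positive charge and stands in a double bond to C9, a methylene end. The alkene `C/[CH:1]=[CH:4]\OC(F)(F)F` is drawn with its methyl group and its trifluoromethoxy group on the same side of the double bond C4-C1, and each alkene carbon holds one hydrogen.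

Two bonds form in this step: C9-C4 joins the methylene end to the carbon that bears the oxygen, and N2-C1 joins the acylated nitrogen to the carbon that bears the methyl group. C9-N5 drops to a single bond, and C4-C1 drops to a single bond. The product `CC(=O)[N:2]1[C@H:1](C)[C@H:4](OC(F)(F)F)[CH2:9][N:5]1C` is a five-membered ring of N2, N5, C9, C4 and C1 with no formal charges. In it C1 bears a methyl group and a hydrogen, C4 the trifluoromethoxy group and a hydrogen, and C9 two hydrogens; C1 and C4 are stereocentres as drawn.

Both barriers start from the separated molecules; B3LYP-D3(BJ)/def2-SVP is the level of geometries, harmonic frequencies and energies alike; the gases are ideal, 1 atm each, 298.15 K; in this class two molecules meet at the saddle point. A free energy of activation holds more than the electronic barrier: the changes in zero-point energy and thermal enthalpy, and the entropy change times minus the temperature. This step shows 7.5 kcal/mol as electronic barrier and 22.3 kcal/mol in free energy, hence a correction of +14.8 kcal/mol. At the saddle point the two partners travel and tumble as one body; the free motion that is lost shows in the entropy term, +14.2 kcal/mol by itself. +15.1 kcal/mol is the median correction over 339 of the class's steps, and +14.2 kcal/mol to +16.0 kcal/mol holds four in five of them; the step told here lies inside that range. For a further step of the class: its electronic barrier plus 15.1 kcal/mol, margin 0.9 kcal/mol: enough in at least four of five counted steps. 7.5 kcal/mol plus 15.1 kcal/mol makes 22.6 kcal/mol; computed: 22.3 kcal/mol; the gap, 0.3 kcal/mol, lies inside the margin.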